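I start with the drawing, `O=C(c1ccccc1)[CH2:7][CH2:8][O:9][CH:3]=[O:1]`. C7 bears H7 and sits next to a ketone carbon that carries a phenyl ring. C8 is a methylene group bonded to O9. O9 belongs to a formate group: C3 bears one hydrogen and the carbonyl oxygen O1.

The products are `[OH:1][CH:3]=[O:9]` and `O=C(c1ccccc1)[CH:7]=[CH2:8]`. I list what must happen. H7-O1 forms. H7-C7 breaks. C8-O9 breaks. C7-C8 rises to a double bond. O9-C3 rises to a double bond, and C3-O1 drops to a single bond. I count the reacting atoms: O1, C3, O9, C8, C7, H7. That gives a ring of six atoms at the transition state, with the ketone carbonyl s-cis to the forming C7-C8 double bond.

Next I write down what a forecaster expected from the structures alone. The forecaster reasoned that H7, being next to the ketone, should be acidic and should leave like a proton. It reasoned that the new alkene would be stabilised by conjugation with the ketone group and the ring. It thought that a formate group, with only hydrogen on its acyl carbon, should react readily. The forecaster therefore expected a barrier below that of a plain alkyl acetate elimination. It expected H7-C7 to change before H7-O1. The forecaster pictured the hydrogen transfer as close to done at the saddle point, so it judged that the transition state would be late. The carbon-oxygen cleavage should then finish on the way down, and the forecaster expected one stage with no intermediate.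

Now I walk the path. I fix the conventions before anything else: what follows is electronic energy at B3LYP-D3(BJ)/def2-SVP in the gas phase wherever nothing else is named, with each barrier counted from the minimum at the reactant end of the path. One more: by bond order is meant the Wiberg bond order in the IAO basis, by charge the IAO charge.

I begin near the reactant end of the stretch. I look at where H7 stands between C7 and O1, and at the link from C8 to O9. In the calculation, at 4% of the stretch of the path in which the bonds change the electronic energy at B3LYP-D3(BJ)/def2-SVP in the gas phase is 11.5 kcal/mol above the minimum at the reactant end of the path, with H7-O1 at 1.78 Å (bond order 0.05), H7-C7 at 1.10 Å (0.85), C8-O9 at 1.50 Å (0.89).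

Where is the top? The transition state lies at 51% of the stretch of the path in which the bonds change. On position, the blind forecast that the transition state would be late does not hold: judged by how far the bond changes have come, the transition state is central.

How high is it? The path's own summit gives a barrier in electronic energy above the minimum at the reactant end of the path at B3LYP-D3(BJ)/def2-SVP in the gas phase that comes to 40.1 kcal/mol. A single-point energy on the same geometry gives a barrier in electronic energy above the minimum at the reactant end of the path at ωB97M-V/def2-TZVP//B3LYP-D3(BJ)/def2-SVP in the gas phase that comes to 43.9 kcal/mol. As for the height, the blind forecast of 32.0 kcal/mol for the barrier in electronic energy above the minimum at the reactant end of the path at B3LYP-D3(BJ)/def2-SVP in the gas phase lies 8.1 kcal/mol under the calculated value.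

Which bonds stand where at the top? I take the hydrogen's two bonds against the carbon-oxygen bond. At the transition state, H7-O1 is further along than C8-O9. Likewise, H7-C7 is further along than C8-O9 at the transition state.

Now the sequence for the two bonds to hydrogen. The blind forecast that H7-C7 would change before H7-O1 along the path stays open: the calculation does not settle it.

I go on to the product end of the stretch. I look at the same three distances again: H7 to O1, H7 to C7, C8 to O9. The optimised path shows that at 96% of the stretch of the path in which the bonds change the electronic energy at B3LYP-D3(BJ)/def2-SVP in the gas phase is 27.6 kcal/mol above the minimum at the reactant end of the path, with H7-O1 at 0.99 Å (bond order 0.75), H7-C7 at 1.83 Å (0.07), C8-O9 at 2.13 Å (0.14).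

What remains is the shape of the path as a whole. The blind forecast that the path would run in one stage holds: along the path the bonds change in one stage.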